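Notes to self on what "the barrier" means for one cycloaddition, `FC(F)(F)[C:2]#[N+:8][O-:7].CC(=O)/[CH:1]=[CH:9]/C(F)(F)F>>CC(=O)[C@@H:1]1[O:7][N:8]=[C:2](C(F)(F)F)[C@H:9]1C(F)(F)F`. Start with what the drawings show. In `FC(F)(F)[C:2]#[N+:8][O-:7]` the carbon C2 carries a trifluoromethyl group and is joined to N8, which bears the formal positive charge; O7 bears the negative one. In `CC(=O)/[CH:1]=[CH:9]/C(F)(F)F` C1 carries the acetyl group and C9 a trifluoromethyl group, trans across the double bond. C2-C9 forms and O7-C1 forms, so a ring closes; in the product `CC(=O)[C@@H]1ON=C(C(F)(F)F)[C@H]1C(F)(F)F` the two trifluoromethyl groups stand on neighbouring ring carbons. The reacting atoms form a ring of five atoms at the transition state, and there the acetyl carbonyl group is s-cis to the reacting C1-C9 double bond.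

The forecaster reasoned that both partners are poor in electrons, so that their frontier orbitals should pair up badly. It reasoned that the two trifluoromethyl groups would have to approach each other as the carbon-carbon bond forms, and it expected this to add to the climb. The forecaster thought that the s-cis shape would keep some enone conjugation alive. For the reaction energy the forecaster argued that two pi bonds would be traded for two sigma bonds, and it expected a release of energy as the dipole gives up its charge separation.

Convention before any number: barriers are counted from the separated molecules; unless something else is named they are given in electronic energy, in the gas phase, at ωB97M-V/def2-TZVP//B3LYP-D3(BJ)/def2-SVP. The saddle point has a barrier in electronic energy above the separated molecules at ωB97M-V/def2-TZVP//B3LYP-D3(BJ)/def2-SVP in the gas phase that comes to 8.1 kcal/mol. The blind forecast of 15.0 kcal/mol for the barrier in electronic energy above the separated molecules at ωB97M-V/def2-TZVP//B3LYP-D3(BJ)/def2-SVP in the gas phase was 6.9 kcal/mol too high. On the energy of the whole step, the blind forecast of -42.0 kcal/mol for the reaction energy in electronic energy between the separate, relaxed molecules of the two sides at ωB97M-V/def2-TZVP//B3LYP-D3(BJ)/def2-SVP in the gas phase was 12.5 kcal/mol too high.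

Now the kinds of energy, one after another. With zero-point energy the calculation finds a barrier in electronic energy with zero-point energy above the separated molecules at ωB97M-V/def2-TZVP//B3LYP-D3(BJ)/def2-SVP in the gas phase that comes to 8.7 kcal/mol. The enthalpy of activation is the enthalpy of the saddle point minus the enthalpy of the reactants. Here that is a barrier in enthalpy above the separated molecules at ωB97M-V/def2-TZVP//B3LYP-D3(BJ)/def2-SVP in the gas phase that comes to 8.3 kcal/mol. Next comes a barrier in free energy (harmonic, 1 atm) above the separated molecules at ωB97M-V/def2-TZVP//B3LYP-D3(BJ)/def2-SVP in the gas phase that comes to 23.1 kcal/mol. Treating the low modes differently gives a barrier in free energy (low modes after Grimme, 1 atm) above the separated molecules at ωB97M-V/def2-TZVP//B3LYP-D3(BJ)/def2-SVP in the gas phase that comes to 23.4 kcal/mol. Changing the standard state leaves a barrier in free energy (harmonic, 1 M) above the separated molecules at ωB97M-V/def2-TZVP//B3LYP-D3(BJ)/def2-SVP in the gas phase that comes to 21.2 kcal/mol.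

Then the level of theory, same geometries throughout: keeping the structures of the saddle point and of the minima on both sides as B3LYP-D3(BJ)/def2-SVP gave them, the barrier in electronic energy above the separated molecules in the gas phase is 2.9 kcal/mol at B3LYP-D3(BJ)/def2-SVP, 1.4 kcal/mol at B3LYP-D3(BJ)/6-31G(d), 7.8 kcal/mol at M06-2X/6-311+G(d,p), 9.0 kcal/mol at ωB97X-D/6-311+G(d,p) and 8.1 kcal/mol at ωB97M-V/def2-TZVP. Against the geometry's own level, going from B3LYP-D3(BJ)/def2-SVP to M06-2X/6-311+G(d,p)//B3LYP-D3(BJ)/def2-SVP, in electronic energy in the gas phase, raises the barrier, counted from the separated molecules, by 4.9 kcal/mol, and going from B3LYP-D3(BJ)/def2-SVP to ωB97X-D/6-311+G(d,p)//B3LYP-D3(BJ)/def2-SVP, in electronic energy in the gas phase, raises the barrier, counted from the separated molecules, by 6.1 kcal/mol. For the other basis set, going from B3LYP-D3(BJ)/def2-SVP to B3LYP-D3(BJ)/6-31G(d)//B3LYP-D3(BJ)/def2-SVP, in electronic energy in the gas phase, lowers the barrier, counted from the separated molecules, by 1.4 kcal/mol.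

Solvent models come at the end. For acetonitrile, going from the gas phase to the SMD (solvation model based on density) continuum model of acetonitrile at B3LYP-D3(BJ)/def2-SVP, in electronic energy, raises the barrier, counted from the separated molecules, by 1.8 kcal/mol. For toluene, going from the gas phase to the SMD (solvation model based on density) continuum model of toluene at B3LYP-D3(BJ)/def2-SVP, in electronic energy, raises the barrier, counted from the separated molecules, by 1.7 kcal/mol.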